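Let me look at what is drawn. `Br[c:4]1[cH:7][cH:1]o[cH:5]1` is a ring of five atoms with one oxygen in it. C1 and C5 both sit next to that oxygen. Bromine sits on C4, right beside C5. C7 carries hydrogen and sits beside C1. So the two ends of the ring differ: C5 has the bromine-bearing carbon as a neighbour, and C1 has C7. The partner is `CNC(=O)[CH:2]=[CH2:8]`. C2 bears the methylamide group. C8 is a methylene end.

Now the bonds. C1 and C5 must each gain a new bond to carbon, and C2 and C8 are the two carbons on offer. That is the fork. In the meta pairing, C1-C8 forms and C5-C2 forms. In the para pairing, C1-C2 forms and C5-C8 forms. The rest is common ground. C7-C4 rises to a double bond. C1-C7 drops to a single bond, C4-C5 drops to a single bond, and C8-C2 drops to a single bond.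

Each pairing also goes by two names, exo and endo. That makes four paths and four products. The exo meta path leads to `CNC(=O)[C@H]1C[C@@H]2C=C(Br)[C@H]1O2`, the endo meta path to `CNC(=O)[C@H]1C[C@H]2C=C(Br)[C@@H]1O2`, the exo para path to `CNC(=O)[C@@H]1C[C@@H]2O[C@H]1C=C2Br` and the endo para path to `CNC(=O)[C@@H]1C[C@H]2O[C@@H]1C=C2Br`. On each one the reacting atoms form a ring of six atoms at the transition state, with the amide carbonyl s-cis to the reacting C8-C2 double bond. I write down what is open. How far has each new bond come at each transition state? How high is each barrier? Does the pairing or the name separate the paths? What goes with the barrier?

I take the new bonds in turn. Bond orders are Wiberg bond orders in the IAO basis, at B3LYP-D3(BJ)/def2-SVP. I start with the meta pairing. C1-C8 has made 51% of its change in bond order at the transition state of the exo meta path, and C5-C2 has made 39% of its change in bond order. Its partner by pairing comes next: C1-C8 has made 54% of its change in bond order at the transition state of the endo meta path, and C5-C2 has made 36% of its change in bond order. I move to the para pairing. C1-C2 has made 35% of its change in bond order at the transition state of the exo para path, and C5-C8 has made 54% of its change in bond order. One path remains: C1-C2 has made 34% of its change in bond order at the transition state of the endo para path, and C5-C8 has made 54% of its change in bond order. What of the mean of the two forming bonds? For the meta pairing, on average the two forming bonds stand at 45% of their change in bond order at the transition state of the exo meta path, and on average the two forming bonds stand at 45% of their change in bond order at the transition state of the endo meta path. For the para pairing, on average the two forming bonds stand at 44% of their change in bond order at the transition state of the exo para path, and on average the two forming bonds stand at 44% of their change in bond order at the transition state of the endo para path.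

Now the heights. The level is ωB97M-V/def2-TZVP//B3LYP-D3(BJ)/def2-SVP in the gas phase and the energies are given in electronic energy, unless something else is named; a barrier is counted from the separated molecules. The calculation lines up the four paths, in rising order of the barrier in electronic energy above the separated molecules at ωB97M-V/def2-TZVP//B3LYP-D3(BJ)/def2-SVP in the gas phase: the endo para path, 17.1 kcal/mol, and the endo meta path, 17.4 kcal/mol, about the same; the exo para path, 18.5 kcal/mol, and the exo meta path, 18.6 kcal/mol, about the same. What about the two endo paths? The barrier in electronic energy above the separated molecules at ωB97M-V/def2-TZVP//B3LYP-D3(BJ)/def2-SVP in the gas phase of the endo para path and that of the endo meta path lie 0.3 kcal/mol apart, which counts as about the same. I commit to this for that pair: the endo para path and the endo meta path lie too close to name a winner. Within the para pairing, the barrier in electronic energy above the separated molecules at ωB97M-V/def2-TZVP//B3LYP-D3(BJ)/def2-SVP in the gas phase of the exo para path lies 1.4 kcal/mol above that of the endo para path. Over all four paths the calculation has a range of 1.5 kcal/mol between the lowest and the highest value of the barrier in electronic energy above the separated molecules at ωB97M-V/def2-TZVP//B3LYP-D3(BJ)/def2-SVP in the gas phase in the series.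

Next, the transition states themselves, one question at a time. How evenly do the two new bonds form on each path? In rising order of the synchronicity at the transition state: the endo para path, 0.77, and the exo para path, 0.78, and the endo meta path, 0.80, about the same; the exo meta path, 0.87. Where does each transition state stand along its path? The transition state is central in all four paths. And which new bond has come further on the exo para path? At the transition state of the exo para path, C5-C8 is further along than C1-C2.

That leaves the products. The calculation places them, in rising order of the reaction energy in electronic energy between the separate, relaxed molecules of the two sides at ωB97M-V/def2-TZVP//B3LYP-D3(BJ)/def2-SVP in the gas phase: the exo para path, -18.8 kcal/mol, and the exo meta path, -18.5 kcal/mol, about the same; the endo meta path, -17.2 kcal/mol, and the endo para path, -17.2 kcal/mol, about the same. Does the reaction energy go along with the barrier here?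

Among the four paths, in every pair that differs in both, the lower barrier in electronic energy above the separated molecules at ωB97M-V/def2-TZVP//B3LYP-D3(BJ)/def2-SVP in the gas phase goes with the higher reaction energy between the separate, relaxed molecules of the two sides.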